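Let us begin with the bonds. In `C=[CH:1][O:5][CH2:3][O:4]C` the vinyl carbon C1 is bonded to O5, O5 to the methylene carbon C3, and C3 to the methoxy oxygen O4. To reach `[O:5]=[CH2:3]` and `C=[CH:1][O:4]C`, you need a new bond C1-O4. You also need C1-O5 to break and C3-O4 to break. What is left of the middle of the chain? C3 and O5 stay joined, and C3-O5 rises to a double bond, which gives you formaldehyde. The methoxy oxygen ends up on the vinyl carbon, where O5 used to be.

Which atoms take part? C1, O5, C3 and O4, and at the saddle point these reacting atoms form a ring of four atoms.

Now you want an energy, and an energy needs a convention. Here it is: barriers are counted from the minimum at the reactant end of the path; unless something else is named they are given in electronic energy, in the gas phase, at B3LYP-D3(BJ)/def2-SVP. The saddle point and the minima on both sides of it were optimised at B3LYP-D3(BJ)/def2-SVP, and every other level named below is a single point on those structures.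

That leaves you with questions. What does the dispersion term do to the barrier of this step? What does each of the other levels do to it? And how high is the barrier in each case?

Take the dispersion term to start with: at B3LYP-D3(BJ)/def2-SVP, in electronic energy, the D3(BJ) dispersion term moves the barrier, counted from the minimum at the reactant end of the path, by 0.6 kcal/mol, which counts as about the same.

Next you change both the functional and the basis set. Set against B3LYP-D3(BJ)/def2-SVP, M06-2X/def2-TZVP//B3LYP-D3(BJ)/def2-SVP raises the barrier, counted from the minimum at the reactant end of the path, by 2.2 kcal/mol, both in electronic energy in the gas phase.

And the remaining level? Set against B3LYP-D3(BJ)/def2-SVP, ωB97M-V/def2-TZVP//B3LYP-D3(BJ)/def2-SVP moves the barrier, counted from the minimum at the reactant end of the path, by 0.7 kcal/mol, which counts as about the same, both in electronic energy in the gas phase.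

With the shifts in hand, you can look at the barriers themselves, level by level. For this four-atom exchange, the barrier in electronic energy above the minimum at the reactant end of the path in the gas phase, always with the saddle point and the minima on both sides as optimised at B3LYP-D3(BJ)/def2-SVP, comes to 70.5 kcal/mol at B3LYP-D3(BJ)/def2-SVP, 71.1 kcal/mol at B3LYP/def2-SVP, 72.7 kcal/mol at M06-2X/def2-TZVP and 69.8 kcal/mol at ωB97M-V/def2-TZVP.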